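`CCCC[S:5]C.C=CC[CH2:1][Cl:3]`

The sulfur S5 of `CCCCSC` carries a methyl group and a butyl group, and the methylene carbon C1 of `C=CC[CH2:1][Cl:3]` carries the chlorine Cl3, with one further methylene group between C1 and a terminal double bond. As drawn, the step reads `CCCC[S:5]C.C=CC[CH2:1][Cl:3]>>C=CC[CH2:1][S@@+:5](C)CCCC.[Cl-:3]`. The new bond S5-C1 forms and C1-Cl3 breaks, which leaves a sulfonium cation and a chloride anion. As drawn, from left to right, this step is a bimolecular alkylation of a sulfide by an alkyl halide to a sulfonium salt.

From these structures one would expect sulfur to attack C1 from the side opposite Cl3. The forecaster thought the approach to a primary carbon should be open. The forecaster reasoned that the double bond would offer C1 no conjugative help. The forecaster judged chloride a reasonable leaving group and no excellent one. The forecaster assumed that the polar continuum would stabilise the charge separation at the transition state. The forecaster expected a barrier typical of a neutral nucleophile displacing chloride from an unactivated primary carbon. The forecaster reasoned that the products should lie above the neutral reactants in energy because a carbon-chlorine bond would give way to a weaker bond to sulfur and a full separation of charge would arise.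

How high is the climb to the saddle point? The level is ωB97M-V/def2-TZVP//B3LYP-D3(BJ)/ma-def2-SVP (with p functions on hydrogen) in a conductor-like polarizable continuum model of acetonitrile and the energies are given in electronic energy, unless something else is named; a barrier is counted from the separated molecules; the geometries were optimised in that medium too. The calculation finds a 20.8 kcal/mol barrier in electronic energy above the separated molecules at ωB97M-V/def2-TZVP//B3LYP-D3(BJ)/ma-def2-SVP (with p functions on hydrogen) in a conductor-like polarizable continuum model of acetonitrile. The blind forecast of 23.0 kcal/mol for the barrier in electronic energy above the separated molecules at ωB97M-V/def2-TZVP//B3LYP-D3(BJ)/ma-def2-SVP (with p functions on hydrogen) in a conductor-like polarizable continuum model of acetonitrile came out 2.2 kcal/mol too high.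

One saddle point can be quoted in several kinds of energy, and the bare electronic energy is only the first of them. Zero-point energy is the vibrational energy that a molecule keeps even in its lowest vibrational state. With that term included, the step has a 20.9 kcal/mol barrier in electronic energy with zero-point energy above the separated molecules at ωB97M-V/def2-TZVP//B3LYP-D3(BJ)/ma-def2-SVP (with p functions on hydrogen) in a conductor-like polarizable continuum model of acetonitrile. Going from electronic energy to electronic energy with zero-point energy at B3LYP-D3(BJ)/ma-def2-SVP (with p functions on hydrogen) in a conductor-like polarizable continuum model of acetonitrile moves the barrier, counted from the separated molecules, by 0.1 kcal/mol, which counts as about the same. Next in the sequence stands a 21.1 kcal/mol barrier in enthalpy above the separated molecules at ωB97M-V/def2-TZVP//B3LYP-D3(BJ)/ma-def2-SVP (with p functions on hydrogen) in a conductor-like polarizable continuum model of acetonitrile. Free energy is the next kind to place. Its first form is a 32.7 kcal/mol barrier in free energy (harmonic, 1 atm) above the separated molecules at ωB97M-V/def2-TZVP//B3LYP-D3(BJ)/ma-def2-SVP (with p functions on hydrogen) in a conductor-like polarizable continuum model of acetonitrile. Going from electronic energy to free energy (harmonic, 1 atm) at B3LYP-D3(BJ)/ma-def2-SVP (with p functions on hydrogen) in a conductor-like polarizable continuum model of acetonitrile raises the barrier, counted from the separated molecules, by 11.9 kcal/mol. The treatment of the low modes comes next, and the calculation reports a 33.7 kcal/mol barrier in free energy (low modes after Grimme, 1 atm) above the separated molecules at ωB97M-V/def2-TZVP//B3LYP-D3(BJ)/ma-def2-SVP (with p functions on hydrogen) in a conductor-like polarizable continuum model of acetonitrile. Changing the standard state leads to a 30.8 kcal/mol barrier in free energy (harmonic, 1 M) above the separated molecules at ωB97M-V/def2-TZVP//B3LYP-D3(BJ)/ma-def2-SVP (with p functions on hydrogen) in a conductor-like polarizable continuum model of acetonitrile, and with the low modes treated as before to a 31.8 kcal/mol barrier in free energy (low modes after Grimme, 1 M) above the separated molecules at ωB97M-V/def2-TZVP//B3LYP-D3(BJ)/ma-def2-SVP (with p functions on hydrogen) in a conductor-like polarizable continuum model of acetonitrile.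

The kind of energy is one choice, and the level of theory is another. The geometries can stay as they are while the level of the energy is exchanged. The barrier in electronic energy above the separated molecules in a conductor-like polarizable continuum model of acetonitrile, always with the saddle point and the minima on both sides as optimised at B3LYP-D3(BJ)/ma-def2-SVP (with p functions on hydrogen), comes to 12.2 kcal/mol at B3LYP-D3(BJ)/ma-def2-SVP (with p functions on hydrogen), 14.6 kcal/mol at B3LYP-D3(BJ)/def2-TZVP, 18.3 kcal/mol at PBE0-D3(BJ)/def2-TZVP and 20.8 kcal/mol at ωB97M-V/def2-TZVP.

Where does the step lead? The path closes with a reaction energy of -5.5 kcal/mol in electronic energy between the minima at the two ends of the path at ωB97M-V/def2-TZVP//B3LYP-D3(BJ)/ma-def2-SVP (with p functions on hydrogen) in a conductor-like polarizable continuum model of acetonitrile. The same path has a reaction energy of -10.2 kcal/mol in electronic energy between the minima at the two ends of the path at B3LYP-D3(BJ)/ma-def2-SVP (with p functions on hydrogen) in a conductor-like polarizable continuum model of acetonitrile. The step has a reaction energy of -2.2 kcal/mol in electronic energy between the separate, relaxed molecules of the two sides at ωB97M-V/def2-TZVP//B3LYP-D3(BJ)/ma-def2-SVP (with p functions on hydrogen) in a conductor-like polarizable continuum model of acetonitrile. The blind forecast of 6.0 kcal/mol for the reaction energy in electronic energy between the separate, relaxed molecules of the two sides at ωB97M-V/def2-TZVP//B3LYP-D3(BJ)/ma-def2-SVP (with p functions on hydrogen) in a conductor-like polarizable continuum model of acetonitrile came out 8.2 kcal/mol too high.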